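`CC(C)(C)[C@@H:9]([O:2][CH:6]=[CH2:1])[CH:5]=[CH2:3]`

Six atoms make up the ring in which the bonds change: C1, C6, O2, C9, C5 and C3, taken in that order around it, and in the transition state of this path the ring has the shape of a boat. The reactant is the ether `C=CO[C@@H](C=C)C(C)(C)C`, labelled `CC(C)(C)[C@@H:9]([O:2][CH:6]=[CH2:1])[CH:5]=[CH2:3]`. Its oxygen, O2, links two carbon fragments. On one side stands a vinyl group, in which C6 carries one hydrogen and is joined by a double bond to C1, a methylene end. On the other side stands C9, a stereogenic carbon that bears one hydrogen, a tert-butyl group and C5; C5 in turn carries one hydrogen and is joined by a double bond to C3, the second methylene end. Apart from hydrogen, the tert-butyl group is the one substituent on these six atoms, and it stands on C9, next to O2 and C5. In the reactant the chain of the six atoms is open, with C1 and C3 at its two ends.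

In one step, C1-C3 forms and O2-C9 breaks. In the same step, C6-O2 rises to a double bond and C1-C6 drops to a single bond. C9-C5 rises to a double bond and C5-C3 drops to a single bond. The product is the aldehyde `CC(C)(C)/C=C/CCC=O`, labelled `CC(C)(C)/[CH:9]=[CH:5]/[CH2:3][CH2:1][CH:6]=[O:2]`, an isomer of the reactant. C6 and O2 now form its aldehyde group, with the hydrogen still on C6, and O2 is bonded to C6 alone. C1 and C3 are two adjacent methylene groups in the chain that joins C6 to C5. The tert-butyl group stays on C9, which bears one hydrogen and is now doubly bonded to C5; this alkene is drawn trans, and the stereogenic centre of the reactant is gone from the product.

A card of this reaction's class is counted over 42 reactions that we have computed ourselves, each with a path that joins its two ends; each is, as drawn, a Claisen-type [3,3]-sigmatropic rearrangement of an allyl vinyl or allyl aryl ether, sulfide or amine; all of them are computed here along the path that passes through a boat-shaped saddle point and forms the new stereogenic double bond in the (E) form, and start from a 4-substituted allyl vinyl ether. A barrier counts from the minimum at the reactant end of the path; all energies are electronic, at ωB97M-V/def2-TZVP//B3LYP-D3(BJ)/def2-SVP in the gas phase. From 32.3 kcal/mol to 36.5 kcal/mol run the middle eight tenths of the card's barriers; the median of all is 34.6 kcal/mol. Tried on its own members, each left out in turn, the median of the others misses the calculated barrier by 1.3 kcal/mol on the mean; 76% of these estimates lie within two kcal/mol. The card's estimate for this reaction, made without it, comes to 34.6 kcal/mol. The barrier from the calculation itself is 35.9 kcal/mol. Against the card's middle eight tenths this barrier lies inside the span. The estimate missed by 1.3 kcal/mol, too low; that is about as large as the card's mean error of 1.3 kcal/mol. At the saddle point, for C1-C3 eight of ten of the card's reactions have 2.45 Å to 2.62 Å, the card estimates 2.56 Å, and the calculation gives 2.47 Å; for O2-C9 eight of ten of the card's reactions have 2.00 Å to 2.08 Å, the card estimates 2.02 Å, and the calculation gives 2.02 Å. By how far its bonds have changed, this is a central transition state.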